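`C[n:8]1[n:7][n:9][c:5](-c2ccccc2C2CCC2)[n:3]1`

Two bonds have to break, C5-N9 and N8-N7; no bond forms between atoms that start apart, and two bonds already in place, C5-N3 and N7-N9, end up drawn as triple bonds. The whole change is `C[n:8]1[n:7][n:9][c:5](-c2ccccc2C2CCC2)[n:3]1>>C[N-:8][N+:3]#[C:5]c1ccccc1C1CCC1.[N:7]#[N:9]`. The starting material is `Cn1nnc(-c2ccccc2C2CCC2)n1`, a tetrazole with a methyl group on one ring nitrogen and a substituted phenyl group on the ring carbon. The tetrazole ring has five atoms, four nitrogens and one carbon. With the labels written in, `C[n:8]1[n:7][n:9][c:5](-c2ccccc2C2CCC2)[n:3]1`, a walk round the ring goes from N8 to N7, on to N9, then to C5 and N3, and back to N8. The methyl group sits on N8. N3, N7 and N9 carry no substituent. C5 carries the phenyl ring, and that ring has a cyclobutyl group on the carbon right next to the one bonded to C5, so the cyclobutyl group stands ortho to the tetrazole. None of the reacting atoms belongs to the phenyl ring or to the cyclobutyl group.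

Two products come out of the one starting material. N7 and N9, neighbours in the ring, leave as a single unit, the dinitrogen molecule `N#N`. What remains is `C[N-][N+]#Cc1ccccc1C1CCC1`, labelled `C[N-:8][N+:3]#[C:5]c1ccccc1C1CCC1`, in which the tetrazole ring is gone and an open chain of C5, N3 and N8 takes its place. The methyl group is still on N8, which now bears a formal negative charge. N3, in the middle of the chain, bears a formal positive charge, and the molecule is neutral overall. C5, at the other end of the chain, still holds the phenyl ring, with the cyclobutyl group in the same ortho position as in the starting material.

For this reaction's class there is a card, counted over 39 reactions that we computed ourselves; as drawn, each is a loss of dinitrogen from a 2,5-disubstituted tetrazole to a nitrile imine, and each has a path that joins its two ends; all of them have an acceptor group, an alkyl group or a substituted alkyl group as their varied group; this reaction, of which the same holds, is not among them. Energies are electronic energies at ωB97M-V/def2-TZVP//B3LYP-D3(BJ)/def2-SVP in the gas phase; a barrier counts from the minimum at the reactant end of the path. The card's median barrier, 51.5 kcal/mol, serves as the estimate for this reaction; eight of ten of the card's barriers lie between 45.7 kcal/mol and 52.9 kcal/mol. The card's test on itself: each member is left out in turn and given the median of the others; the mean absolute error is 2.3 kcal/mol, and 79% of the estimates lie within two kcal/mol. For this reaction the calculation gives a barrier of 49.4 kcal/mol. This barrier lies inside the span in which eight of ten of the card's barriers lie. The estimate missed by 2.1 kcal/mol, too high; that is about as large as the card's mean error of 2.3 kcal/mol. At the saddle point, for C5-N9 eight of ten of the card's reactions have 1.78 Å to 1.83 Å; their median, the estimate, is 1.81 Å, and the calculation gives 1.83 Å, 0.02 Å from it; for N8-N7 eight of ten of the card's reactions have 2.13 Å to 2.26 Å; their median, the estimate, is 2.16 Å, and the calculation gives 2.11 Å, 0.05 Å from it. The saddle point is late, judged by how far the bond changes have come.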